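I start with two aromatic rings held together by one single bond. One is a benzene ring with a methoxy group. The other is the carbocyclic half of a quinazoline, and that quinazoline carries a piperazine capped by a nitrofuran amide.

`O=C(c1oc(cc1)[N+]([O-])=O)N1CCN(c2ncnc3c2c[c:7]([Cl:6])[c:2]([cH:9]3)-[c:1]2[c:3](ccc(OC)[cH:8]2)[F:5])CC1`

The moving part is C1-C2. The step is a turn about the bond between two aromatic rings, through the flat form. I keep the labels beside me as I go. Next to the axis, C8 bears a hydrogen, C3 bears a fluorine, C9 bears a hydrogen and C7 bears a chlorine. Both energies and geometries were computed with the neural network potential OrbMol v2.

The forecaster read the crosswise pairing first and took it as the easier of the two passages, with each halogen pushing past a hydrogen and the two halogens never meeting. The chlorine against H8 was judged the costliest contact, for chlorine is large and sits on a long bond, and relief was sought in splayed angles at C1 and C2 and a stretched central bond. The fluorine against H9 seemed mild, only a little worse than two hydrogens meeting in a bare biaryl, and perhaps even eased by the polarised H9. Recovered overlap between the rings was credited with repaying a small part of the cost. The methoxy group, the piperazine and the nitrofuran amide were set aside as too remote to matter. The barrier was pictured as that of a plain biaryl plus a sizeable charge for chlorine and a little for fluorine, a modest total. For the opening geometry, the chlorine was thought to push the rings well past the twist of a plain biaryl without forcing them upright.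

I turn to the calculated path now. I take the geometry before any energy. At the top C3 faces C9 and C8 faces C7. At the top the twist about C1-C2 comes to 4°; it is about 55° at the outset and about 60° at the finish. For the twist at the start the guess stood at 58°, about 3° too wide. That settles the opening geometry. Two contacts come next, one on each edge of the molecule. Where C3 passes C9, F5···H9 closes to 1.94 Å at the top. Where C8 passes C7, H8···Cl6 closes to 2.21 Å at the top. I look at the frame after that. Two sets of numbers tell me how it gives way. At the top the angle C1-C2-C7 comes to 126°; it is 121° at the outset and 122° at the finish. At the outset C1-C2 is 1.48 Å, at the top 1.50 Å, at the finish 1.49 Å.

Now I turn to energy. The zero is the starting minimum, with gas-phase electronic energy, if nothing else is said. This step carries a barrier of 11.6 kcal/mol in electronic energy. The path began from one initial conformer. The forecast of 7.8 kcal/mol for the barrier in electronic energy lay 3.8 kcal/mol too low. The step ends 1.2 kcal/mol above its start in electronic energy. I write down 10.4 kcal/mol in electronic energy for the reverse step. I add 12.5 kcal/mol as the free energy of activation at 298 K (low modes treated after Grimme). In free energy at 298 K the end lies at 0.9 kcal/mol against the start. One note on the numbers before I stop. The potential imitates ωB97M-V in def2-TZVPD. One boundary remains. Only this passage was computed, not the one that brings C3 past C7.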